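Take `COC(=O)OC[C:3]#[CH:8].C[S:5][OH:6]>>COC(=O)OC/[CH:3]=[CH:8]/[S@:5](C)=[O:6]` and read off the groups at its reacting atoms: C3 carries a methylene, C8 carries one hydrogen of its own, S5 carries a methyl group, and O6 carries H6. The step drawn here, read from left to right, is a syn addition of a sulfenic acid to an alkyne over five centres, giving the vinyl sulfoxide. What is the alkyne on the left? It is `[CH:8]#[C:3]COC(=O)OC`, a terminal alkyne whose methylene is joined through an oxygen to a carbonate capped by a methyl group. And its partner? That is `C[S:5][OH:6]`, with S5 bonded to its methyl group and to the hydroxyl oxygen O6. What stands on the right? One molecule, `COC(=O)OC/[CH:3]=[CH:8]/[S@:5](C)=[O:6]`, with the carbonate chain on C3 and the sulfur S5 on C8. Which bonds are new? C3-H6 forms and C8-S5 forms. Which bond is gone? O6-H6 breaks, and H6 passes from O6 to C3. C3-C8 is drawn triple on the left and double on the right. S5 is drawn as a stereocentre, bonded to its methyl group and C8 and doubly bonded to O6. Across the drawn double bond, the methylene on C3 and S5 on C8 stand on opposite sides, and H6 stands on the same side as S5.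

Each reaction energy is taken between the separate, relaxed molecules of the two sides; electronic energies in the gas phase are used throughout; both levels are run on one set of geometries, from B3LYP-D3(BJ)/def2-SVP. For this step the calculation gives a reaction energy of -28.2 kcal/mol at B3LYP-D3(BJ)/def2-SVP and of -33.4 kcal/mol at ωB97M-V/def2-TZVP; that is a shift of -5.2 kcal/mol. Among the 289 steps counted for this class, the shift has its median at -4.4 kcal/mol; -5.1 kcal/mol to -2.8 kcal/mol holds eight of ten; this step is among those counted and lies under that span. On a further step of the class, take 4.4 kcal/mol off the value at B3LYP-D3(BJ)/def2-SVP, and the result estimates that step's reaction energy at ωB97M-V/def2-TZVP; 1.6 kcal/mol is the margin, that span's farthest reach from its median; what the margin covers is the shift's spread among the counted steps, not the error of either level. This step by the rule: -28.2 kcal/mol less 4.4 kcal/mol comes to -32.6 kcal/mol; the calculation at ωB97M-V/def2-TZVP has -33.4 kcal/mol; the difference, 0.8 kcal/mol, is inside the margin; since the margin is the span's longer side, a step beyond the end nearer the median can still lie inside it.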